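`CN(C)C(=O)[C@@:8]1(C(F)(F)F)[CH2:4][C:7](=O)[O:9]1`

Notes on this one, straight from the drawing. C8 carries a dimethylamide group and a trifluoromethyl group, and its ring partners are C4 and O9. C4 is a methylene carbon, and C7, next to it, is the ring's carbonyl carbon, with an unlabelled oxygen double-bonded to it and O9 as its other neighbour. The reaction as drawn: `CN(C)C(=O)[C@@:8]1(C(F)(F)F)[CH2:4][C:7](=O)[O:9]1>>CN(C)C(=O)[C:8](C(F)(F)F)=[O:9].O=[C:7]=[CH2:4]`. As drawn, from left to right, this step is a [2+2] cycloreversion of a beta-lactone to a ketene and a carbonyl compound.

The left side is one molecule, `CN(C)C(=O)[C@@:8]1(C(F)(F)F)[CH2:4][C:7](=O)[O:9]1`, and it holds a four-membered ring. The right side is two molecules. The carbonyl compound is `CN(C)C(=O)[C:8](=[O:9])C(F)(F)F`: here O9 is the carbonyl oxygen on C8, and C8 stands between the trifluoromethyl group and the carbonyl carbon of the dimethylamide group. The ketene is `[CH2:4]=[C:7]=O`, with C4 as its methylene end and C7 as its middle carbon, still holding the unlabelled oxygen. C4-C8 breaks. O9-C7 breaks. The product side joins no new pair of atoms. C4-C7 rises to a double bond, and C8-O9 rises to a double bond. C8 has four different partners on the left and three on the right. C7 has three partners on the left and two on the right.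

The energies are electronic, in the gas phase; both levels are run on one set of geometries, from B3LYP-D3(BJ)/def2-SVP; reaction energies are differences between the separate, relaxed molecules of the two sides. This step's reaction energy is 31.5 kcal/mol at B3LYP/def2-SVP and 37.2 kcal/mol at B3LYP-D3(BJ)/def2-SVP, a shift of +5.7 kcal/mol. Over 167 counted steps of this class, the shift has a median of +5.4 kcal/mol, eight of ten from +3.8 kcal/mol to +6.6 kcal/mol; this step is among those counted and lies inside that span. On a further step of the class, the class's rule gives its reaction energy at B3LYP-D3(BJ)/def2-SVP as the one at B3LYP/def2-SVP plus 5.4 kcal/mol, allowing 1.6 kcal/mol, as far as that span reaches from the median; it is the shift's spread that the margin measures: how near either level comes to the true value is another matter. On this step: 31.5 kcal/mol plus 5.4 kcal/mol gives 36.9 kcal/mol; the value computed at B3LYP-D3(BJ)/def2-SVP is 37.2 kcal/mol; 0.3 kcal/mol apart, inside the margin.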